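The question is in which two ways `Cl[C:3]#[N+:1][N-:4]c1ccccc1` can add across `COC[CH:6]=[CH2:8]`, and what barrier each way has. In the first molecule a chain of three atoms is set up for reaction: C3 carries the chlorine, N1 stands in the middle with no substituent, and N4 carries the phenyl group. The drawing puts a positive charge on N1 and a negative charge on N4. In the second molecule C6 and C8 share the double bond. C6 bears the methoxymethyl group, with the ether oxygen one carbon away, while C8 is a methylene end with no group on it. C3 and N4 are the ends of the chain, and each takes one of the two alkene carbons. Two bonds form, and each drawn product holds a five-membered ring.

That leaves a fork with two orientations. On the path named substituted carbon at carbon, `Cl[C:3]#[N+:1][N-:4]c1ccccc1.COC[CH:6]=[CH2:8]>>COC[C@@H:6]1[C:3](Cl)=[N:1][N:4](c2ccccc2)[CH2:8]1`, C3-C6 forms and N4-C8 forms, and C3 lands on the carbon with the side chain. On the path named substituted carbon at nitrogen, `Cl[C:3]#[N+:1][N-:4]c1ccccc1.COC[CH:6]=[CH2:8]>>COC[C@H:6]1[N:4](c2ccccc2)[N:1]=[C:3](Cl)[CH2:8]1`, C3-C8 forms and N4-C6 forms, and the side chain ends up on the carbon next to N4. On either path C6-C8 drops to a single bond and N1-C3 drops from a triple to a double bond.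

The forecaster reasoned that C3 would be the more reactive end of the dipole. The forecaster argued that C8 would be the more reactive and more accessible end of the double bond. The forecaster thought that a bond from C3 to C6 would be a mismatched one. The forecaster judged that the ether oxygen would have too slight an influence to reverse this pairing. The forecaster expected that the path with the substituted carbon at nitrogen would have the lower barrier. The forecaster guessed a size for the gap between the two barriers as well.

Unless the sentence names something else, read every energy as electronic energy at ωB97M-V/def2-TZVP on geometries from B3LYP-D3(BJ)/def2-SVP in the gas phase and every barrier as measured from the separated molecules. The blind forecast that the substituted carbon at nitrogen path would have the lower barrier holds: the barrier in electronic energy above the separated molecules at ωB97M-V/def2-TZVP//B3LYP-D3(BJ)/def2-SVP in the gas phase on the substituted carbon at nitrogen path, 1.2 kcal/mol, is lower than that on the substituted carbon at carbon path, 2.9 kcal/mol. As for the size of the gap, the blind forecast of 2.5 kcal/mol for the gap by which the substituted carbon at nitrogen path would lie below the other, both barriers taken in electronic energy above the separated molecules at ωB97M-V/def2-TZVP//B3LYP-D3(BJ)/def2-SVP in the gas phase, came out 0.8 kcal/mol too large, which counts as a hit.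

In the calculation, the barrier in electronic energy above the separated molecules at ωB97M-V/def2-TZVP//B3LYP-D3(BJ)/def2-SVP in the gas phase of the substituted carbon at carbon path lies 1.7 kcal/mol above that of the substituted carbon at nitrogen path. The substituted carbon at nitrogen path is favoured over the substituted carbon at carbon path, of the paths computed.

How far have the two transition states come? By bond order is meant the Wiberg bond order in the IAO basis, by charge the IAO charge, at B3LYP-D3(BJ)/def2-SVP. The transition state is early in both paths. Each forming bond has its own figure. C3-C6 has made 19% of its change in bond order at the transition state of the substituted carbon at carbon path, and N4-C8 has made 17% of its change in bond order. C3-C8 has made 18% of its change in bond order at the transition state of the substituted carbon at nitrogen path, and N4-C6 has made 12% of its change in bond order.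

Turning to the atoms of the dipole, the two paths are about the same in the charge on C3 and the charge on N4, all at the transition state. The alkene carbons come next, and they carry -0.13 e on C6 at the transition state of the substituted carbon at carbon path and -0.28 e on C8. In the rival orientation those two carbons carry -0.14 e on C6 at the transition state of the substituted carbon at nitrogen path and -0.30 e on C8.

The products of the two paths are `COC[C@H]1CN(c2ccccc2)N=C1Cl` and `COC[C@@H]1CC(Cl)=NN1c1ccccc1`, in that order. The reaction energy in electronic energy between the separate, relaxed molecules of the two sides at ωB97M-V/def2-TZVP//B3LYP-D3(BJ)/def2-SVP in the gas phase on the substituted carbon at carbon path, -76.7 kcal/mol, is higher than that on the substituted carbon at nitrogen path, -77.9 kcal/mol. One further comparison of the two paths concerns their barriers: the barrier in electronic energy above the separated molecules at B3LYP-D3(BJ)/def2-SVP in the gas phase on the substituted carbon at carbon path, -0.8 kcal/mol, is higher than that on the substituted carbon at nitrogen path, -3.4 kcal/mol.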